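The forecaster had the drawn structures of reactant and product, the list of bonds that change, the level of theory and the medium; it had no geometry, no energy and no bond order from any calculation. The reactant is `[H]/N=C/[C:9](C)=[N:4]\[C:3](=O)[CH3:7]` and the product is `[H]/N=C/[C:9](C)([N:4]=[C:3]=O)[CH3:7]`. Read off the drawings, the methyl carbon C7 sits on the carbonyl carbon C3 in the reactant and on C9 in the product. The bond C7-C3 breaks and the bond C7-C9 forms. Between the two carbons stands N4, so the reacting atoms C7, C3, N4 and C9 make up a ring of four atoms at the transition state. In the drawings C9-N4 drops to a single bond, and C3-N4 rises to a double bond as part of the isocyanate group.

The forecaster reasoned that a saturated methyl group would have to bridge two carbons through two partial bonds. It reasoned that a methyl carbon would bring neither a lone pair nor a pi system to support such bridging, and that the neighbouring oxygen and nitrogen should help only by spreading charge at the carbon being left. The barrier was accordingly expected to be high. The forecaster argued that the gap between the two carbons would keep the methyl group from being close to both, so both partial bonds should be stretched. The forecaster judged that the two sides should be close in energy, and it expected the breaking bond to be the shorter of the two. The forecaster concluded that the transition state would be central.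

The geometry of the saddle point comes next. The calculation gives C7-C9 at 2.30 Å and C7-C3 at 2.01 Å at the transition state. For what is said of bonding, by bond order is meant the Wiberg bond order in the IAO basis, by charge the IAO charge, at B3LYP-D3(BJ)/def2-SVP on the data set's geometries. On the share of change that each bond has made at the saddle point: C7-C9 has made 25% of its change in bond order at the transition state, and C7-C3 has made 54% of its change in bond order. The average over both is stated separately: the two forming and breaking bonds have made 39% of their change in bond order on average. The two bonds to nitrogen are described by a bond order of 1.47 for C3-N4 and a bond order of 1.21 for C9-N4. The migrating carbon appears in the calculation as C7 with a charge of -0.58 e.

The question of height remains, and a convention is needed for it: what follows is electronic energy at B3LYP-D3/TZVP in the gas phase wherever nothing else is named, with each barrier counted from the reactant as the data set optimised it on its own. Bond orders and charges are ours, at B3LYP-D3(BJ)/def2-SVP on the geometries of the RGD1 data set; the energies are that set's own, at B3LYP-D3/TZVP; the set assigned the saddle point to this reaction with a trained classifier, and it reports no path followed from it at a DFT level. For the forward direction the calculation gives a barrier in electronic energy at B3LYP-D3/TZVP in the gas phase (above the reactant as the data set optimised it on its own) that comes to 72.4 kcal/mol. The balance between the two sides is given as a -12.1 kcal/mol reaction energy in electronic energy at B3LYP-D3/TZVP in the gas phase (between the molecules of the two sides, each as the data set optimised it on its own). At this level the reaction is more downhill than the forecaster expected in judging the two sides close in energy. For the way back the calculation gives a reverse barrier in electronic energy at B3LYP-D3/TZVP in the gas phase (above the product as the data set optimised it on its own) that comes to 84.5 kcal/mol.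

The verdicts can now be set down item by item. On the forming bond: the blind forecast of 2.15 Å for C7-C9 at the transition state is 0.15 Å shorter than the calculated value and counts as a hit. On the breaking bond: the forecast of 2.05 Å for C7-C3 is 0.04 Å longer than the calculated value and counts as a hit. On the position of the saddle point: the blind forecast that the transition state would be central does not hold: the transition state is early. On the height: the blind forecast of 55.0 kcal/mol for the barrier in electronic energy at B3LYP-D3/TZVP in the gas phase (above the reactant as the data set optimised it on its own) lies 17.4 kcal/mol under the calculated value.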